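Let us start with what is on the board and take the two partners in turn. The first partner is `Clc1ccccc1[C:8]#[N+:9][O-:5]`. Here C8 carries a benzene ring, and that ring has a chlorine on the carbon next to the point of attachment. C8 is triple-bonded to N9, N9 bears a formal positive charge, and O5, bonded to N9, bears a formal negative charge. The second partner is `C[C:1]#[C:7]C`. C1 and C7 are joined by a triple bond, and each of them carries one methyl group, so the two ends of this molecule are alike as drawn.

Now the right-hand side of the board: `C[c:1]1[c:8](-c2ccccc2Cl)[n:9][o:5][c:7]1C`. We walk around the new ring of five atoms, from C1 to C8, on to N9 and O5, then to C7 and back to C1. The chlorinated benzene ring stays on C8, and the methyl groups stay on C1 and C7. Two bonds form, C8-C1 and O5-C7. Each partner contributes one of the atoms to each new bond.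

As drawn, from left to right, this step is a 1,3-dipolar cycloaddition of a nitrile oxide to an alkyne.

We need two conventions on the board before we walk along the path. We take this one for the energies: the setting, unless another is named: electronic energy, B3LYP-D3(BJ)/def2-SVP, the gas phase, with a barrier measured from the complex of the two partners. For the bonds, by bond order is meant the Wiberg bond order in the IAO basis.

Let us look at the pair C8 and C1 and the pair O5 and C7. Once 1% of the stretch of the path in which the bonds change lies behind, the electronic energy at B3LYP-D3(BJ)/def2-SVP in the gas phase has come to 14.8 kcal/mol above the complex of the two partners; C8-C1 measures 2.53 Å (bond order 0.07), O5-C7 measures 2.53 Å (0.06).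

Where does the transition state lie? The transition state comes at 23% of the stretch of the path in which the bonds change.

How far have the two forming bonds come at the transition state? The two forming bonds have made 19% of their change in bond order at the transition state, on average: by that measure (under 40% early, over 60% late) it is early; where it lies on the way, in per cent of the stretch, is another measure.

How high is the transition state? The calculation places it at a barrier of 19.8 kcal/mol in electronic energy above the complex of the two partners at B3LYP-D3(BJ)/def2-SVP in the gas phase. Right beside that stands a barrier of 21.9 kcal/mol in electronic energy above the complex of the two partners at ωB97M-V/def2-TZVP//B3LYP-D3(BJ)/def2-SVP in the gas phase.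

The path runs in one stage.

Now we return to the same two pairs of atoms, C8 with C1 and O5 with C7. Once 50% of the stretch of the path in which the bonds change lies behind, the electronic energy at B3LYP-D3(BJ)/def2-SVP in the gas phase has come to 6.9 kcal/mol above the complex of the two partners; C8-C1 measures 1.89 Å (bond order 0.68), O5-C7 measures 2.08 Å (0.49).

At 50% of that stretch the path is not yet at its end: the energy there lies 77.1 kcal/mol above the minimum at the product end of the path. The calculation gives a -70.2 kcal/mol reaction energy in electronic energy between the minima at the two ends of the path at B3LYP-D3(BJ)/def2-SVP in the gas phase.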